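Drawn as `C[Si](C)(C)[C@H:5]1[CH:7]=[C:2](C(F)(F)F)[O:1]1>>C[Si](C)(C)/[CH:5]=[CH:7]/[C:2](C(F)(F)F)=[O:1]`, the step breaks one bond, O1-C5, and makes none between atoms that were previously unlinked. In the drawing, O1-C2 rises to a double bond, C7-C5 rises to a double bond, and C2-C7 drops to a single bond. The reactant holds a four-membered ring of three carbons and one oxygen. The trimethylsilyl group stands on C5 and the trifluoromethyl group on C2. The step drawn here, read from left to right, is a four-electron ring opening of a 2H-oxete.

How high is the saddle point between these two structures? From which minimum is that height counted? How does the figure shift with the level of theory, and with the medium? This one saddle point can be quoted as several numbers, each correct for its own choice of zero, level and medium, and a convention has to come first. Here, unless something else is named, an energy here is an electronic energy at ωB97M-V/def2-TZVP on geometries from B3LYP-D3(BJ)/def2-SVP in the gas phase, and a barrier is counted from the reactant at its lowest located minimum. On that footing the calculation finds a barrier in electronic energy above the reactant at its lowest located minimum at ωB97M-V/def2-TZVP//B3LYP-D3(BJ)/def2-SVP in the gas phase that comes to 28.3 kcal/mol.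

The starting point of the count comes next. The path has a zero of its own, the minimum at its reactant end, and from there the count yields a barrier in electronic energy above the minimum at the reactant end of the path at ωB97M-V/def2-TZVP//B3LYP-D3(BJ)/def2-SVP in the gas phase that comes to 28.3 kcal/mol.

What happens to the figure when the structures stay as they are and only the energy evaluation is exchanged? Keeping the structures of the saddle point and of the minima on both sides as B3LYP-D3(BJ)/def2-SVP gave them, the barrier in electronic energy above the reactant at its lowest located minimum in the gas phase is 25.5 kcal/mol at B3LYP-D3(BJ)/def2-SVP, 29.8 kcal/mol at PBE0-D3(BJ)/def2-SVP, 27.7 kcal/mol at PBE0-D3(BJ)/def2-TZVP and 28.3 kcal/mol at ωB97M-V/def2-TZVP. Two shifts can be set against the level that supplied the geometries. In electronic energy in the gas phase, the change from B3LYP-D3(BJ)/def2-SVP to PBE0-D3(BJ)/def2-SVP//B3LYP-D3(BJ)/def2-SVP raises the barrier, counted from the reactant at its lowest located minimum, by 4.3 kcal/mol. In electronic energy in the gas phase, the change from B3LYP-D3(BJ)/def2-SVP to PBE0-D3(BJ)/def2-TZVP//B3LYP-D3(BJ)/def2-SVP raises the barrier, counted from the reactant at its lowest located minimum, by 2.2 kcal/mol.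

Last comes the question of how far the barrier moves with each model. Going from the gas phase to a conductor-like polarizable continuum model of acetonitrile at B3LYP-D3(BJ)/def2-SVP, in electronic energy, lowers the barrier, counted from the reactant at its lowest located minimum, by 1.6 kcal/mol, while going from the gas phase to the SMD (solvation model based on density) continuum model of acetonitrile at B3LYP-D3(BJ)/def2-SVP, in electronic energy, lowers the barrier, counted from the reactant at its lowest located minimum, by 1.3 kcal/mol. For the second medium, going from the gas phase to a conductor-like polarizable continuum model of toluene at B3LYP-D3(BJ)/def2-SVP, in electronic energy, moves the barrier, counted from the reactant at its lowest located minimum, by 0.9 kcal/mol, which counts as about the same, while going from the gas phase to the SMD (solvation model based on density) continuum model of toluene at B3LYP-D3(BJ)/def2-SVP, in electronic energy, moves the barrier, counted from the reactant at its lowest located minimum, by 0.7 kcal/mol, which counts as about the same.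

Where does the step lead once the ring has opened? The step has a reaction energy of -25.0 kcal/mol in electronic energy between the minima at the two ends of the path at ωB97M-V/def2-TZVP//B3LYP-D3(BJ)/def2-SVP in the gas phase. It also shows a reaction energy of -27.7 kcal/mol in electronic energy between the minima at the two ends of the path at B3LYP-D3(BJ)/def2-SVP in the gas phase.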